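Methyl and amino groups sit on both ends of the chain in `C/[C:3](N)=[N:4]\[C:9](C)=[C:8](/C)N>>C[C:3]1(N)[N:4]2[C:9]1(C)[C:8]2(C)N`: C3 and C8 each carry one of each, C9 carries a single methyl group, and N4 carries no group at all. The steps classed with this one are steps that start from one molecule, taken from a public data set and computed anew; they share one pattern of bonds with it: a carbon-carbon bond forms, a carbon-nitrogen bond forms, a carbon-carbon double bond becomes a single bond and a carbon-nitrogen double bond becomes a single bond. In the steps of one class the same bonds change and the same ones share an atom; the members have at most 9 non-hydrogen atoms. The reactant is one open-chain molecule in which the atoms C3, N4, C9 and C8 stand in a row. Two double bonds lie in this row, C3-N4 at one end and C9-C8 at the other, and a single bond links N4 to C9. C3 with its amino group and N4 form an amidine unit; C8, C9 and the amino group on C8 form an enamine unit. Each end of the row bonds to the atom two places along it. C9-C3 forms as a new bond, and C8-N4 forms as a new bond in the same step. C3-N4 drops to a single bond, and C9-C8 drops to a single bond. At the saddle point the reacting atoms form a ring of four atoms. The product `C[C:3]1(N)[N:4]2[C:8](C)(N)[C:9]21C` has two three-membered rings, one of C3, N4 and C9, the other of C8, N4 and C9, and they share N4 and C9. N4 now bears three ring bonds, and C9 bears bonds to C3, N4, C8 and its methyl group. Geometries from B3LYP-D3(BJ)/def2-SVP; on them electronic energies in the gas phase, barriers from the minimum at the reactant end of the path. Between M06-2X/def2-TZVP and ωB97M-V/def2-TZVP this step's barrier moves by -0.4 kcal/mol: from 62.4 kcal/mol to 62.0 kcal/mol. Its class, 91 steps computed alike, has a median of -1.3 kcal/mol for that change, with eight of ten from -2.8 kcal/mol to +0.5 kcal/mol: this step lies inside that span. The class moves by -1.3 kcal/mol in the median, by less than its allowance; on a single step the median may help or not; the barrier at ωB97M-V/def2-TZVP of a next step computed alike is estimated by its barrier at M06-2X/def2-TZVP with the class's median added, give or take 1.8 kcal/mol: of the steps counted, eight of ten or more bear that out. Taken as it is, this step's barrier at M06-2X/def2-TZVP misses the one at ωB97M-V/def2-TZVP by 0.4 kcal/mol; with the median added the sum reads 61.1 kcal/mol and misses by 0.9 kcal/mol: within the allowance; here the barrier at M06-2X/def2-TZVP taken as it is lies nearer than the sum. This step belongs to the 91 steps counted.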